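A: The forecaster could see the structures, the bonds that change, the level, the medium and what was asked. It could see no number of the calculation. The step is drawn as `C1C(C[N:3](CCN1Cc1c2c(ncnn2cc1)Nc1cc2cnn(Cc3cccc(F)c3)c2cc1)CCC[CH2:7][Br:6])=O>>N1(Cc2ccn3ncnc(Nc4ccc5c(c4)cnn5Cc4cccc(c4)F)c32)CC(=O)C[N+:3]2([CH2:7]CCC2)CC1.[Br-:6]`.

B: What kind of step is that?

A: As drawn, the step is a displacement of bromide by an amine of the same chain, which closes a ring.

B: Which bonds are involved?

A: N3-C7 forms and C7-Br6 breaks. C7 is the terminal carbon of a chain of four carbons on N3. In the product a five-membered ring shares its cationic nitrogen with a seven-membered ring, and a bromide anion stands beside it.

B: What did the forecaster make of the charges?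

A: The forecaster reasoned that a neutral molecule would create separated charge in the gas phase. It expected a late, strongly polarised transition state. It thought only electrostatic attraction to the ammonium centre would offset this cost.

B: And the nucleophile?

A: The forecaster judged that the ketone on the neighbouring methylene would make N3 somewhat less nucleophilic. It thought the tether would give favourable proximity. It expected the angle at C7 to bend noticeably. From this balance it guessed a figure for the barrier.

B: And the two lengths?

A: The forecaster reasoned that a late transition state would need strong participation from nitrogen to expel bromide. It expected a fairly short N3-C7 contact. It expected C7-Br6 to be stretched well beyond its normal length.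

B: What supplies the numbers?

A: Energies and structures rest on OrbMol v2, which is a neural network potential. The scale is gas-phase electronic energy, from the starting minimum.

B: What is the energy balance of the step?

A: The calculation shows a reaction energy of 5.6 kcal/mol between the minima at either end, with the products together as an ion pair.

B: How high is the barrier?

A: The climb comes out as a barrier that comes to 29.3 kcal/mol. The blind guess of 25.0 kcal/mol for the barrier lies 4.3 kcal/mol under the calculated value. The path was followed from a single initial conformer.

B: Now the bonds themselves.

A: GFN2-xTB yielded the bond orders, of Wiberg's kind. The two changing bonds show a bond order of 0.36 for N3-C7 in the transition state and a bond order of 0.52 for C7-Br6.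

B: How long is the new bond in the finished ring?

A: The optimised structure shows an N3-C7 separation of 1.51 Å at the path's end.

B: And at the transition state?

A: The computed geometry has N3-C7 at 1.98 Å at the transition state. The guess of 2.08 Å for N3-C7 is 0.10 Å longer than the calculated value.

B: And the carbon-bromine bond?

A: Here the calculation yields C7-Br6 of length 1.95 Å in the path's first minimum, beside C7-Br6 at 2.54 Å at the transition state. The guess of 2.58 Å for C7-Br6 is 0.04 Å longer than the calculated value. The potential mimics ωB97M-V/def2-TZVPD. The reaction energy is uphill only because nothing solvates the ions in the gas phase: in a polar solvent such a ring closure runs downhill, to the ammonium salt.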